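`CC(C)(C)/[CH:3]=[C:2](\F)[C:7](=[OH+])[CH:4]=[CH2:6]`

A tert-butyl group sits on C3 and a fluorine atom on C2 in the reaction as drawn, `CC(C)(C)/[CH:3]=[C:2](\F)[C:7](=[OH+])[CH:4]=[CH2:6]>>CC(C)(C)[C@H:3]1[CH2:6][CH+:4][C:7](O)=[C:2]1F`. As drawn, from left to right, this step is a Nazarov cyclisation.

The reactant is an open-chain cation with a row of five carbons: C3, C2, C7, C4 and C6. The middle carbon, C7, carries the oxygen, which is drawn with a double bond to C7, one hydrogen and the positive charge. On one side of C7 stands the double bond C2-C3, whose far end, C3, bears one hydrogen beside the tert-butyl group, while C2 bears the fluorine and no hydrogen. On the other side stands the double bond C6-C4, with one hydrogen on C4 and a methylene end at C6. The two ends of the row, C3 and C6, are the atoms that must meet, and C6-C3 is the one new bond of the step. C2-C3 drops to a single bond, and C6-C4 drops to a single bond. Both sides of the arrow hold the same atoms and the same overall charge of plus one.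

The product is a five-membered carbocycle, with the tert-butyl group outside the ring. Its one ring double bond has the fluorine at one end and the hydroxyl group at the other. The positive charge is now drawn on C4, which keeps its hydrogen, and C6 is a ring methylene. C3 is now a stereocentre, drawn with one defined configuration.

Both barriers are electronic energies in the gas phase, counted from the reactant at its lowest located minimum, on geometries from B3LYP-D3(BJ)/def2-SVP. Between B3LYP-D3(BJ)/def2-SVP and B3LYP-D3(BJ)/def2-TZVP this step's barrier moves by 0.0 kcal/mol: from 21.2 kcal/mol to 21.2 kcal/mol. Over 130 steps of the class, computed alike, that change has a median of -0.4 kcal/mol; its middle eight tenths run from -1.5 kcal/mol to +0.2 kcal/mol: this step lies inside that span. The class's median move, -0.4 kcal/mol, is small: what counts on a next step of this class computed alike is the allowance: the barrier at B3LYP-D3(BJ)/def2-SVP with the median added came within 1.1 kcal/mol of the barrier at B3LYP-D3(BJ)/def2-TZVP in eight of ten or more of these steps. For this step the sum is 20.8 kcal/mol and the barrier at B3LYP-D3(BJ)/def2-TZVP 21.2 kcal/mol: 0.4 kcal/mol apart, within the allowance; with nothing added the two barriers lie 0.0 kcal/mol apart; this step is one of the 130 steps counted.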